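The reactant `C[N:2](O)[C:8](=[O:3])[CH2:6][C:7]#N` carries, on the nitrogen N2, a methyl group and a hydroxy group. N2 is bonded to the carbonyl carbon C8, whose oxygen is O3. C8 is bonded in turn to the methylene carbon C6, and C6 bears the cyano group through its carbon C7. The chain therefore runs from N2 through C8 and C6 to C7.

What has to happen to reach the products? They are `[CH2:6]=[C:8]=[O:3]` and `C[N:2](O)[C:7]#N`. N2-C7 forms. C6-C7 breaks, and N2-C8 breaks. The methylene carbon and the carbonyl group leave as one fragment, while the cyano group ends up on the nitrogen that still holds its methyl and hydroxy groups. N2, C8, C6 and C7 make up a ring of four atoms at the transition state, and O3 stands outside that ring.

How high should the barrier be? The forecaster reasoned that a shift through so small a ring would be costly. It reasoned that neither of the two bonds to be cut should be weak in the reactant. The forecaster thought that the hydroxy group on the nitrogen and the acidic methylene would help only slightly, and it expected a high barrier on these grounds.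

In what sequence should the bonds change? The forecaster expected the nitrogen to attack the cyano carbon as a nucleophile, so that the new bond would start ahead of the release of the carbonyl carbon. The forecaster pictured a bond-forming portion followed by a bond-breaking portion, and it therefore guessed a path in two stages. The forecaster argued that forming and breaking should weigh about equally, so that the transition state would be central.

Two conventions are needed now. For the energies, the level is B3LYP-D3(BJ)/def2-SVP in the gas phase and the energies are given in electronic energy, unless something else is named; a barrier is counted from the minimum at the reactant end of the path. For the bonds, by bond order is meant the Wiberg bond order in the IAO basis.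

Where do the three bonds of the ring stand in the middle of the stretch? The thing to look at is the contact between nitrogen and cyano carbon beside the two bonds that are being given up: at 50% of the stretch of the path in which the bonds change the electronic energy at B3LYP-D3(BJ)/def2-SVP in the gas phase is 82.7 kcal/mol above the minimum at the reactant end of the path, with N2-C7 at 1.51 Å (bond order 0.80), C6-C7 at 1.89 Å (0.55), N2-C8 at 1.69 Å (0.63).

Where does the top of the path lie? In the calculation, the transition state comes at 56% of the stretch of the path in which the bonds change. On that position, the blind forecast that the transition state would be central does not hold: judged by how far the bond changes have come, the transition state is late.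

What does the climb cost? The path's own top corresponds to a barrier in electronic energy above the minimum at the reactant end of the path at B3LYP-D3(BJ)/def2-SVP in the gas phase that comes to 83.7 kcal/mol. A second level on the same geometry yields a barrier in electronic energy above the minimum at the reactant end of the path at ωB97M-V/def2-TZVP//B3LYP-D3(BJ)/def2-SVP in the gas phase that comes to 85.4 kcal/mol. The blind forecast of 45.0 kcal/mol for the barrier in electronic energy above the minimum at the reactant end of the path at B3LYP-D3(BJ)/def2-SVP in the gas phase came out 38.7 kcal/mol too low.

Do the bonds change one after the other? As for the sequence of the two bonds at nitrogen, the blind forecast that N2-C7 would change before N2-C8 along the path has the numbers leaning its way: they put N2-C7 ahead in the middle of the stretch, though not by enough on every measure for a firm call. Regarding the course of the path as a whole, the forecast that the path would run in two stages does not hold: along the path the bonds change in one stage.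

What is left of the ring at the product end? Here the two fragments are to be looked at, the cyano group on nitrogen and the departing methylene and carbonyl unit: at 100% of the stretch of the path in which the bonds change the electronic energy at B3LYP-D3(BJ)/def2-SVP in the gas phase is 58.9 kcal/mol above the minimum at the reactant end of the path, with N2-C7 at 1.35 Å (bond order 1.12), C6-C7 at 2.71 Å (0.01), N2-C8 at 2.23 Å (0.12).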